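`O=[C:6]=[C:2](F)F.C[C:7]#[C:3]C1CCCC1`

Notes to self on this step. Two bonds have to be made, C2-C3 and C6-C7, and as drawn neither partner loses a bond outright: C2-C6 is double on the left and single on the right, and C7-C3 is triple on the left and double on the right. The reaction as drawn: `O=[C:6]=[C:2](F)F.C[C:7]#[C:3]C1CCCC1>>C[C:7]1=[C:3](C2CCCC2)[C:2](F)(F)[C:6]1=O`. As drawn, from left to right, this step is a [2+2] cycloaddition of a ketene with an alkyne to a cyclobutenone.

Now the atoms, read straight off the drawing. The ketene runs oxygen, C6, C2, and C2 carries both fluorines. C6 is bonded to the oxygen and to C2, and to nothing else. The alkyne has C7 at its methyl end and C3 at the end that carries the cyclopentyl group. The new connections pair C6 with C7 and C2 with C3, so C2, C3, C7 and C6 end up linked in a closed loop. The new ring of the product has four atoms. In the product C6 keeps its oxygen as a carbonyl group, C2 holds both fluorines and sits between C6 and C3, and C7 and C3 share the ring double bond, each with its group still on it.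

Some things are open, and I will take them along the path. Bookkeeping for these notes: unless something else is named, barriers are counted from the complex of the two partners and given in electronic energy, in the gas phase, at B3LYP-D3(BJ)/def2-SVP. Bond orders are Wiberg bond orders in the IAO basis.

Where does the transition state lie? The transition state comes at 16% of the stretch of the path in which the bonds change. The atoms to watch at this point are C2 and C3, and C6 and C7: the point at 16% of the stretch of the path in which the bonds change has an electronic energy at B3LYP-D3(BJ)/def2-SVP in the gas phase of 4.4 kcal/mol above the complex of the two partners, with 2.73 Å for C2-C3 (bond order 0.07), 1.94 Å for C6-C7 (0.35). The calculation gives a barrier of 4.4 kcal/mol in electronic energy above the complex of the two partners at B3LYP-D3(BJ)/def2-SVP in the gas phase. Right beside it stands a barrier of 5.9 kcal/mol in electronic energy above the complex of the two partners at ωB97M-V/def2-TZVP//B3LYP-D3(BJ)/def2-SVP in the gas phase.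

How far have the two forming bonds come at the transition state? At the transition state the two forming bonds stand, on average, at 20% of their change in bond order; under 40% counts as early and over 60% as late, so it is early; the per cent of the stretch measures something else, the place on the way. Which of the two new bonds has come further there? C6-C7 is further along than C2-C3 at the transition state.

Do C2-C3 and C6-C7 change together or one after the other? Along the path C6-C7 changes before C2-C3. Bond by bond, C6-C7 has made half of its change by 21% of the stretch of the path in which the bonds change, and C2-C3 has made half of its change by 66% of that stretch. The path runs in two stages through a single transition state, with no minimum between them.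

Now C2-C3 and C6-C7 once more: the point at 49% of the stretch of the path in which the bonds change has an electronic energy at B3LYP-D3(BJ)/def2-SVP in the gas phase of 0.2 kcal/mol below the complex of the two partners, with 2.47 Å for C2-C3 (bond order 0.30), 1.57 Å for C6-C7 (0.78). The point at 49% of that stretch is not the path's end: its energy stands 68.3 kcal/mol above the minimum at the product end of the path. The step has a -68.5 kcal/mol reaction energy in electronic energy between the minima at the two ends of the path at B3LYP-D3(BJ)/def2-SVP in the gas phase.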